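Which bonds change in the step `FC(F)[C:7]#[N+:9][S-:4].C1CC[C:8](=[O:2])C1>>FC(F)[C:7]1=[N:9][S:4][O:2][C:8]12CCCC2`, and how high is its barrier? C7 bears a difluoromethyl group and is joined by a triple bond to N9, which carries a positive formal charge and is bonded to S4, which carries a negative one. C8 is the carbonyl carbon of cyclopentanone, double-bonded to O2 and flanked by two methylene groups of the five-membered ring. The step drawn here, read from left to right, is a 1,3-dipolar cycloaddition of a nitrile sulfide to a carbonyl group. This way round is one of two ways in which these two partners could add; calculation alone does not settle which way such partners take in an experiment. The reacting ends of the nitrile sulfide are C7 and S4, and the carbonyl group reacts through C8 and O2. Two bonds form: C7-C8 forms between the two carbons, and S4-O2 forms between sulfur and oxygen. C8-O2 drops to a single bond. C7-N9 is drawn triple in the reactant and double in the product, and the formal charges on N9 and S4 are gone. New in the product is a five-membered ring of C7, N9, S4, O2 and C8. C8 is now a spiro carbon, shared by this ring and the cyclopentane ring, and it bears O2 and C7 through single bonds. S4 now bears single bonds to N9 and O2. Measured from the separated molecules, the two barriers share one level, B3LYP-D3(BJ)/def2-SVP, which also gave geometries and harmonic frequencies; each gas counts as ideal, 1 atm, 298.15 K; in this class two molecules meet at the saddle point. Three terms lead from the electronic barrier to the free energy of activation: zero-point energy, thermal enthalpy, and minus the temperature times the entropy, each as a change. For this step the calculation gives 16.8 kcal/mol in electronic energy and 31.5 kcal/mol in free energy: its correction is +14.7 kcal/mol. Two molecules become one unit at the saddle point, so free motion turns into vibration: the entropy term alone comes to +14.1 kcal/mol. Four in five of 52 counted steps of the class show a correction from +12.3 kcal/mol to +15.1 kcal/mol, median +13.8 kcal/mol; this step's correction lies inside that range. An estimate for a further step of the class: its electronic barrier and 13.8 kcal/mol on top, give or take 1.5 kcal/mol; at least four counted steps in five bear that out. 16.8 kcal/mol plus 13.8 kcal/mol makes 30.6 kcal/mol; computed: 31.5 kcal/mol; the gap, 0.9 kcal/mol, lies inside the margin.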